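`[CH2:4]=[O+:5][O-:9].CC(C)[OH:8]>>CC(C)[O:8][CH2:4][O:5][OH:9]`

`[CH2:4]=[O+:5][O-:9].[OH2:8]>>[CH2:4]([O:5][OH:9])[OH:8]`

One class holds both reactions shown: taken from left to right as drawn, either one is an addition of the O-H bond of a single water or alcohol molecule across a carbonyl oxide, computed in the gas phase.

Only one thing differs between the two: the group on O8, isopropyl in the isopropyl member, hydrogen in the hydrogen member. Left-hand side, both members: the carbonyl oxide, with C4 double-bonded to O5, a positive charge on O5 and a negative one on O9, plus a separate partner carrying the O8-H8 bond, an alcohol in the isopropyl member and water in the hydrogen member. Right-hand side: one neutral molecule per member. New there are C4-O8 and O9-H8; O8-H8 is gone, and C4-O5 drops to a single bond. The varied group stands directly on O8, an atom whose bonds change, on both sides. On the left it shares O8 with H8; on the right it shares O8 with C4. In the isopropyl member it is attached through its central carbon.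

For both members the reaction energy is taken between the separate, relaxed molecules of the two sides, right-hand side less left-hand side; the four numbers rest on the structures optimised at B3LYP-D3(BJ)/def2-SVP; the four reaction energies are electronic energies, computed for the gas phase; lower means more negative or less positive, and a lower member is named only where the two differ by more than 1.0 kcal/mol.

The reaction energies at B3LYP-D3(BJ)/def2-SVP are -54.6 kcal/mol (the isopropyl member) and -53.7 kcal/mol (the hydrogen member); the two differ by 0.9 kcal/mol: too close to call.

The isopropyl member has a reaction energy of -55.2 kcal/mol at ωB97M-V/def2-TZVP, the hydrogen member one of -53.0 kcal/mol, so that the isopropyl member lies 2.2 kcal/mol lower.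

On paper, the hydrogen member's reaction forwards and the isopropyl member's backwards add up to an exchange, whose energy is the hydrogen member's reaction energy less the isopropyl member's.

From B3LYP-D3(BJ)/def2-SVP to ωB97M-V/def2-TZVP, -0.6 kcal/mol is the shift of the isopropyl member's reaction energy and +0.7 kcal/mol that of the hydrogen member's; the difference between the two changes by 1.3 kcal/mol, from +0.9 kcal/mol to +2.2 kcal/mol.

For this class the count runs over 156 pairs, which draw on 119 reactions: this change of level shifts a reaction energy by 1.4 kcal/mol and the difference within a pair by 1.1 kcal/mol, median sizes; in eight pairs out of ten the difference changes by at most 1.8 kcal/mol; of 99 pairs with a lower member at B3LYP-D3(BJ)/def2-SVP, that member is still the lower at ωB97M-V/def2-TZVP in 85, the other one in 1, and the call is too close in 13; the pairs counted for the class include this pair.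

Looking ahead to the next pair of this class, estimate the difference at ωB97M-V/def2-TZVP by the one at B3LYP-D3(BJ)/def2-SVP; eight times out of ten the two lie within 1.8 kcal/mol; of the 99 ranked pairs the ranking survives in 85; one reaction energy alone shifts by 1.4 kcal/mol in the median, more than the 1.1 kcal/mol of a difference but short of double; what is measured is the change of level, not the error of either level.

The rule, applied to this pair, misses by 1.3 kcal/mol, within the 1.8 kcal/mol allowed; and a ranking is possible at ωB97M-V/def2-TZVP (the isopropyl member lower) but not at B3LYP-D3(BJ)/def2-SVP.

How often such an estimate holds was counted on some computed cases of the class; for further cases it may hold less often.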